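`C/[C:7](N)=[C:1](/N)[CH2:2][OH:8]`

C7-O8 and C2-O8 are the bonds to be made and broken in `C/[C:7](N)=[C:1](/N)[CH2:2][OH:8]>>C[C@:7](N)([OH:8])[C:1](N)=[CH2:2]`. This step is classed by the bonds that change in it: a carbon-oxygen bond forms, a carbon-oxygen bond breaks, a carbon-carbon single bond becomes a double bond and a carbon-carbon double bond becomes a single bond; the other members are steps that start from one molecule, taken from two public data sets and computed anew, that share this pattern. For the class it counts which bonds change and which of them share an atom, nothing else in the molecule; no member has more than 10 non-hydrogen atoms.

What is the starting molecule? It is an open-chain alcohol of seven non-hydrogen atoms with one carbon-carbon double bond, C1-C7. Each end of that double bond bears an amino group. C7 also bears a methyl group, and C1 also bears C2, a methylene carbon that carries the hydroxyl group with O8.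

Where does the oxygen end up? O8 passes from C2 to C7, the two carbons that flank C1. At the saddle point, C1, C2, O8 and C7 form a ring of four atoms.

What is new in the product? C1-C7 drops to a single bond and C2-C1 rises to a double bond. C2 is now a methylene end, bonded to two hydrogens and to C1. C7 is now a saturated carbon with four different substituents: the methyl group, an amino group, the hydroxyl group and C1. It is a stereocentre as drawn.

Barriers from the minimum at the reactant end of the path, in electronic energy, in the gas phase, on geometries optimised at B3LYP-D3(BJ)/def2-SVP. At B3LYP/def2-SVP this step's barrier is 59.4 kcal/mol, at B3LYP-D3(BJ)/def2-SVP 58.0 kcal/mol: a move by -1.4 kcal/mol. In its class, 302 steps computed alike, the same change comes to -0.4 kcal/mol in the median and to between -1.1 kcal/mol and +0.2 kcal/mol in eight of ten: this step lies under the lower end of that span. A small median move, -0.4 kcal/mol: the allowance is what to mind; the barrier at B3LYP-D3(BJ)/def2-SVP of a next step computed alike is estimated by its barrier at B3LYP/def2-SVP with the class's median added, give or take 0.7 kcal/mol: eight of ten or more of the counted steps lay inside. With nothing added this step's barrier at B3LYP/def2-SVP lies 1.4 kcal/mol from the one at B3LYP-D3(BJ)/def2-SVP; the class's median brings it to 59.0 kcal/mol, which is 1.0 kcal/mol off: outside the allowance. This step is one of the 302 steps counted.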